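The forecaster could see the two structures, the list of bonds that change, the level and the medium. It could see none of the energies, lengths or bond orders from the calculation. The reaction as drawn is `C/[N:8]=[N+:1](\C)[N-:7]C(=O)C(F)(F)F.c1coc([C:6]#[CH:9])n1>>C[N:8]1[N:1](C)[N:7](C(=O)C(F)(F)F)[CH:9]=[C:6]1c1ncco1`.

As drawn, from left to right, this step is a 1,3-dipolar cycloaddition of an azimine to an alkyne.

Partner A is `C/[N:8]=[N+:1](\C)[N-:7]C(=O)C(F)(F)F`, which bears N1, N7 and N8, and partner B is `[CH:9]#[C:6]c1ncco1`, which bears C6 and C9.

Take partner A to begin with. It is a chain of three nitrogens. N1 sits in the middle with the formal positive charge and a methyl group of its own. N8 at one end carries a methyl group and is drawn double-bonded to N1. N7 at the other end carries the formal negative charge and the trifluoroacetyl group. Partner B is a terminal alkyne. C9 carries the hydrogen, and C6 carries the oxazole ring, attached at the ring carbon between oxygen and nitrogen. Two bonds form, N8-C6 and N7-C9, and the atoms N1, N7, C9, C6 and N8 close a ring of five. As drawn, the triple bond C6-C9 ends up double and N8-N1 drops to a single bond.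

The forecaster reasoned that the trifluoroacetyl group would drain charge from N7. It thought the oxazole ring would pull charge from the alkyne and make C9 the more electrophilic end. It expected N7-C9 to be the shorter new bond at the transition state. It expected N8-C6 to be the longer one, since that bond would join the substituted alkyne carbon to the methylated nitrogen.

For the barrier the forecaster reasoned from three points. It thought the azimine would be a fairly stabilized dipole, and it thought the trifluoroacetyl group would dampen it further. It expected the alkyne to be a less reactive partner than an alkene because the triple bond would have to distort. It expected the new nitrogen-rich ring to give good driving force. From these points the forecaster inferred a figure for the barrier. The forecaster pictured both new bonds partly formed and the alkyne partly bent, and it judged the transition state central.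

Now to the calculation. What follows is free energy (low modes after Grimme, 1 atm) at ωB97M-V/def2-TZVP on geometries from B3LYP-D3(BJ)/def2-SVP in the gas phase wherever nothing else is named, with each barrier counted from the complex of the two partners. The path has a single stage.

Begin at the carbon that carries the oxazole ring, where the optimised structure has N8-C6 measuring 2.31 Å at the transition state. The forecast of 2.35 Å for N8-C6 was 0.04 Å too long, which counts as a hit. At the terminal carbon the computed geometry has N7-C9 measuring 2.00 Å. The forecast of 2.15 Å for N7-C9 was 0.15 Å too long, which counts as a hit. The product end of the path has N8-C6 measuring 1.43 Å at the product end of the path and N7-C9 measuring 1.41 Å.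

How far have these bonds come at the saddle point? Bond orders are Wiberg bond orders in the IAO basis, at B3LYP-D3(BJ)/def2-SVP. The two new contacts stand at a bond order of 0.27 for N8-C6 at the transition state and a bond order of 0.39 for N7-C9. The bonds of the old frameworks stand at a bond order of 1.40 for N8-N1, a bond order of 2.40 for C6-C9 and a bond order of 1.19 for N1-N7. N8-C6 has made 26% of its change in bond order, and N7-C9 has made 36% of its change in bond order. The two forming bonds have made 31% of their change in bond order on average. The blind forecast that the transition state would be central does not hold: the saddle point is early.

The orbitals of the two partners come next. The gap from the HOMO of partner B to the LUMO of partner A at B3LYP-D3(BJ)/def2-SVP, 4.5 eV, is smaller than the gap from the HOMO of partner A to the LUMO of partner B at B3LYP-D3(BJ)/def2-SVP, 5.7 eV.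

What does the step deliver from one end to the other? The calculation has a reaction energy of -51.5 kcal/mol in free energy (low modes after Grimme, 1 atm) between the minima at the two ends of the path at ωB97M-V/def2-TZVP//B3LYP-D3(BJ)/def2-SVP in the gas phase.

Getting the two partners into shape for the new bonds has its price. The electronic distortion energy of partner A at B3LYP-D3(BJ)/def2-SVP in the gas phase, 12.1 kcal/mol, is larger than that of partner B, 9.9 kcal/mol. The 12.1 kcal/mol of electronic energy to distort partner A, the 9.9 kcal/mol of electronic energy to distort partner B and the electronic interaction energy of -18.8 kcal/mol between them add up to the barrier of 3.2 kcal/mol in electronic energy above the separated molecules at B3LYP-D3(BJ)/def2-SVP in the gas phase.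

The calculated height of the step is a barrier of 19.7 kcal/mol in free energy (low modes after Grimme, 1 atm) above the complex of the two partners at ωB97M-V/def2-TZVP//B3LYP-D3(BJ)/def2-SVP in the gas phase. The blind forecast of 24.0 kcal/mol for the barrier in free energy (low modes after Grimme, 1 atm) above the complex of the two partners at ωB97M-V/def2-TZVP//B3LYP-D3(BJ)/def2-SVP in the gas phase was 4.3 kcal/mol too high.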